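The forecaster's first thought comes off this drawing: `CC[C:9](CC)([CH2:6]C(F)F)[S@@:1](C)=[O:8]>>CC[C:9](CC)=[CH:6]C(F)F.C[S:1][OH:8]`. The forecaster pictured O8 reaching over to take H6 from C6 as C9-S1 let go in the same motion.

As drawn, from left to right, this step is a sulfoxide syn elimination.

I read the drawing for myself before I go on. C9 bears two ethyl groups and S1. C6 is its neighbour, and C6 bears H6 and the difluoromethyl group. S1 bears a methyl group and O8. H6-O8 forms. H6-C6 breaks. C9-S1 breaks. C6-C9 rises to a double bond, and S1-O8 drops to a single bond. The two products are `CC[C:9](=[CH:6]C(F)F)CC` and `C[S:1][OH:8]`. C9 keeps both ethyl groups, and S1 keeps its methyl group. That settles the atoms, and I can go to the reasoning.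

The forecaster reasoned that tertiary C9 would stabilize the positive charge developing there as C9-S1 lengthened. It reasoned that C9-S1 would also start out weakened. The forecaster argued that the difluoromethyl group on C6 should make H6 more acidic and ease its transfer to oxygen. It expected the same group to disfavor somewhat the polarization of the developing alkene toward C9. The forecaster judged that the tertiary carbon-sulfur bond would bring the barrier down.

The geometry came next for the forecaster. The forecaster expected the tertiary centre to let C9-S1 stretch readily. It expected H6 to sit between C6 and O8 at the transition state. The forecaster concluded that the transition state should be central, because bond breaking and bond making would both be advanced and neither complete.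

Now I go to the calculation, one question at a time. How far has H6 moved off C6? The computed path opens with an H6-C6 distance of 1.11 Å at the reactant end of the path. The saddle point has an H6-C6 distance of 1.34 Å at the transition state. The forecast of 1.38 Å for H6-C6 is 0.04 Å longer than the calculated value and counts as a hit.

I commit to that and turn to the sulfur side. How far has S1 moved off C9? Here I read a C9-S1 distance of 1.92 Å at the reactant end of the path and a C9-S1 distance of 2.50 Å at the transition state. For the bond to sulfur, the forecast of 2.40 Å for C9-S1 is 0.10 Å shorter than the calculated value and counts as a hit.

What about the bond that H6 is making? The new bond shows an H6-O8 distance of 1.26 Å and an H6-O8 distance of 0.98 Å at the product end of the path. I can put all three distances in one line at the saddle point: lengths of 1.26 Å for H6-O8 and 1.34 Å for H6-C6 and 2.50 Å for C9-S1 at the transition state.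

Distances are one measure, and I want a second one. Bond orders are my next tool. By bond order is meant the Wiberg bond order in the IAO basis, by charge the IAO charge, at B3LYP-D3(BJ)/def2-SVP. At the saddle point the calculation finds a bond order of 0.42 for H6-O8 at the transition state, a bond order of 0.46 for H6-C6 and a bond order of 0.37 for C9-S1. The bond order of C9-S1 at the transition state, 0.37, is smaller than that of H6-C6, 0.46. The bond between the two alkene carbons carries a bond order of 1.30 for C6-C9 at the transition state.

How far has each bond come? H6-O8 has covered 50% of the way to its product bond order. H6-C6 has covered 52% of the way to its product bond order. C9-S1 has covered 54% of the way to its product bond order. The three forming and breaking bonds have made 52% of their change in bond order on average. On the look of the saddle point, the blind forecast that the transition state would be central holds: this is a central transition state. At the transition state, H6-O8, H6-C6 and C9-S1 are about equally far along. I note a synchronicity of 0.98 at the transition state. The path runs in one stage, and along the path H6-C6 and H6-O8 change together.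

Charges are the next thing I check, each atom at both places. The reactant end has H6 with a charge of 0.16 e at the reactant end of the path, S1 with a charge of 0.99 e and O8 with a charge of -0.87 e. The saddle point has H6 with a charge of 0.24 e at the transition state, S1 with a charge of 0.59 e and O8 with a charge of -0.69 e.

That leaves the energies, and I take them in turn. The setting, unless another is named: electronic energy, ωB97M-V/def2-TZVP//B3LYP-D3(BJ)/def2-SVP, the gas phase, with a barrier measured from the minimum at the reactant end of the path. Between the two ends of the path the calculation places an 11.4 kcal/mol reaction energy in electronic energy between the minima at the two ends of the path at ωB97M-V/def2-TZVP//B3LYP-D3(BJ)/def2-SVP in the gas phase. How high is the climb to the saddle point? The calculation gives a 30.7 kcal/mol barrier in electronic energy above the minimum at the reactant end of the path at ωB97M-V/def2-TZVP//B3LYP-D3(BJ)/def2-SVP in the gas phase. The blind forecast of 27.0 kcal/mol for the barrier in electronic energy above the minimum at the reactant end of the path at ωB97M-V/def2-TZVP//B3LYP-D3(BJ)/def2-SVP in the gas phase lies 3.7 kcal/mol under the calculated value.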